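`CC(C[CH:6]=[CH2:5])[N:3](O)[OH:7]`

Let us start with the bonds. N3-C5 forms, C6-H7 forms, and O7-H7 breaks. C6-C5, drawn double in the starting material, drops to a single bond. Here is the whole step with its labels: `CC(C[CH:6]=[CH2:5])[N:3](O)[OH:7]>>CC1C[CH2:6][CH2:5][N+:3]1(O)[O-:7]`.

We read the reactant `[CH2:5]=[CH:6]CC(C)[N:3](O)[OH:7]` as drawn. N3 carries two hydroxyl groups and sits on a carbon that also holds a methyl group. A methylene group links that carbon to C6, and C5 is the terminal methylene end of the alkene. N3 and C5 stand at the two ends of a chain, so the new bond closes a ring. In the product `CC1C[CH2:6][CH2:5][N+:3]1([O-:7])O` we count five ring members: the nitrogen and four carbons. H7 has left O7 and now sits on C6. N3 bears a formal positive charge and O7 a formal negative charge. The second hydroxyl group on nitrogen is untouched.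

So in this one step the nitrogen attacks one alkene carbon while the hydroxyl hydrogen is handed to the other. The saddle point and the minima on both sides of it were optimised at B3LYP-D3(BJ)/def2-SVP in the gas phase. Every other level is a single point on those same structures.

What do we want to know? How high is the barrier at the geometry's own level? What do the two other levels make of the same saddle point? And what does each say about the energy of the reaction?

Before any energy goes on the board, our convention: barriers are counted from the minimum at the reactant end of the path; unless something else is named they are given in electronic energy, in the gas phase, at B3LYP-D3(BJ)/def2-SVP.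

With that settled, the barrier in electronic energy above the minimum at the reactant end of the path in the gas phase, always with the saddle point and the minima on both sides as optimised at B3LYP-D3(BJ)/def2-SVP, comes to 44.9 kcal/mol at B3LYP-D3(BJ)/def2-SVP, 51.8 kcal/mol at M06-2X/def2-TZVP and 50.6 kcal/mol at ωB97M-V/def2-TZVP.

Now the two ends of the path. At the geometry's own level we have a reaction energy of -12.2 kcal/mol in electronic energy between the minima at the two ends of the path at B3LYP-D3(BJ)/def2-SVP in the gas phase. Next on the board comes a reaction energy of -10.5 kcal/mol in electronic energy between the minima at the two ends of the path at M06-2X/def2-TZVP//B3LYP-D3(BJ)/def2-SVP in the gas phase. The third entry is a reaction energy of -11.9 kcal/mol in electronic energy between the minima at the two ends of the path at ωB97M-V/def2-TZVP//B3LYP-D3(BJ)/def2-SVP in the gas phase.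

Then the shifts of the barrier against the geometry's own level, in the same order. In electronic energy in the gas phase, the change from B3LYP-D3(BJ)/def2-SVP to M06-2X/def2-TZVP//B3LYP-D3(BJ)/def2-SVP raises the barrier, counted from the minimum at the reactant end of the path, by 6.9 kcal/mol. In electronic energy in the gas phase, the change from B3LYP-D3(BJ)/def2-SVP to ωB97M-V/def2-TZVP//B3LYP-D3(BJ)/def2-SVP raises the barrier, counted from the minimum at the reactant end of the path, by 5.7 kcal/mol.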